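In `O=[N+]([O-])/[C:8]([CH3:9])=[CH:3]/[CH:7]=[O:6]>>O=[N+]([O-])[C:8](=[CH2:9])/[CH:3]=[CH:7]\[OH:6]` the bond H9-O6 has to be made and the bond H9-C9 has to be broken.

The step drawn here, read from left to right, is a [1,5] sigmatropic shift of hydrogen from a methyl group, cis to the carbonyl group, to the oxygen of an enone or enal, giving a dienol.

What sits at the reacting atoms of the reactant? It is an enal with a nitro group, and its carbon chain runs C9, C8, C3, C7. C9 is a methyl carbon bearing H9 and two further hydrogens. C8 carries C9 and the nitro group and is double-bonded to C3, which bears one hydrogen. C7 is the aldehyde carbon, bearing one hydrogen and double-bonded to O6.

What is new in the product? C9-C8 rises to a double bond, and C3-C7 rises to a double bond. C8-C3 drops to a single bond, and C7-O6 drops to a single bond. O6 now bears the former H9 as a hydroxyl group, and C9 is a methylene end.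

The two barriers are taken from the reactant at its lowest located minimum; one level serves throughout, B3LYP-D3(BJ)/def2-SVP, for geometries and harmonic frequencies too; free energies are for an ideal gas at 1 atm, 298.15 K; in this class one molecule passes through the saddle point. A free energy of activation holds more than the electronic barrier: the changes in zero-point energy and thermal enthalpy, and the entropy change times minus the temperature.

-1.6 kcal/mol: that is the correction of this step, whose barrier is 28.4 kcal/mol in electronic energy and 26.8 kcal/mol in free energy. The class is counted over 225 steps: their median correction is -1.6 kcal/mol, and four in five of them fall between -2.0 kcal/mol and -1.2 kcal/mol; the step told here lies inside that range.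

Take 1.6 kcal/mol off a further step's electronic barrier to estimate its barrier in free energy; of the class's counted steps at least four in five lay within the margin, 0.4 kcal/mol. Applied here the rule yields 26.8 kcal/mol, the calculation 26.8 kcal/mol; that leaves 0.0 kcal/mol, which is inside the margin.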